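`C[N+:7](C)(C)[N-:5][C:6](=[O:4])[c:1]1cccc(F)c1`

Three methyl groups sit on N7, which bears the formal positive charge, and its neighbour N5 bears the formal negative charge, while the other neighbour of N5 is the carbonyl carbon C6, with its oxygen O4 and a fluorinated benzene ring attached: `C[N+:7](C)(C)[N-:5][C:6](=[O:4])[c:1]1cccc(F)c1>>C[N:7](C)C.Fc1ccc[c:1]([N:5]=[C:6]=[O:4])c1`.

As drawn, from left to right, this step is a Curtius-type rearrangement of an N-acyl aminimide, the carbon group passing from the acyl carbon to nitrogen as the tertiary amine leaves.

The reactant is a single molecule, neutral overall, with its two opposite formal charges on directly bonded nitrogens. C6 has three partners in it: N5, O4 and the ring carbon C1. The fluorine stands meta to C1 on the ring. Two molecules come out of the step. One is trimethylamine, where N7 carries the three methyl groups and no formal charge. The other is the aryl isocyanate, where N5 has C1 and C6 as its two partners and no formal charge. Three drawn bonds change in this step: N5-N7 breaks, C1-C6 breaks, and C1-N5 forms. C6-N5 rises to a double bond. C1 thereby exchanges a carbon partner for a nitrogen partner.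

The zero of every barrier is the reactant at its lowest located minimum; all barriers rest on electronic energies from B3LYP-D3(BJ)/def2-SVP; nothing was optimised in a solvent model: the gas-phase geometries are kept, and the energy in such a model is computed on them as they are. This step's barrier stands at 35.9 kcal/mol in the gas phase and at 38.4 kcal/mol in a conductor-like polarizable continuum model of toluene, and the shift is +2.5 kcal/mol. With 33 steps of this class counted, eight of ten shifts lie from +2.3 kcal/mol to +3.2 kcal/mol, around a median of +2.9 kcal/mol; this step, itself counted, lies within that span. For a further step that belongs to this class, the estimate of the barrier in the conductor-like model of toluene is the value in the gas phase plus 2.9 kcal/mol, in most cases within 0.6 kcal/mol (so far does the span reach from its median); no error of a continuum model is in that margin, only the spread of the shift. Taking this step as the case, 35.9 kcal/mol plus 2.9 kcal/mol is 38.8 kcal/mol; in the conductor-like model of toluene the calculation finds 38.4 kcal/mol; the two lie 0.4 kcal/mol apart, inside the margin; without the 2.9 kcal/mol of the rule the gap is 2.5 kcal/mol.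

How often such an estimate holds was counted on some computed cases of the class; for further cases it may hold less often.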